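Read off `N#CC[N:3]=[N+:4]=[N-:6].COC(=O)[CH:2]=[CH2:8]>>COC(=O)[C@@H:2]1[N:3](CC#N)[N:4]=[N:6][CH2:8]1`, the bonds to be made are N3-C2 and N6-C8; none is drawn as lost outright, while N3-N4 and C2-C8 each drop to a single bond. The step drawn here, read from left to right, is a 1,3-dipolar cycloaddition of an azide to an alkene.

What is the azide? It is azidoacetonitrile, a chain of three nitrogens in which N3 is double-bonded to N4 and N4 is double-bonded to N6. N4 carries the formal positive charge and N6 the formal negative charge. N3 bears a methylene group that ends in a cyano group, and N6 bears no substituent.

What is the alkene? It is methyl acrylate, with its double bond between C2 and C8. C2 bears one hydrogen and the methyl ester group, attached through its carbonyl carbon. C8 is a methylene end with two hydrogens.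

Which end of the azide meets which end of the alkene? The substituted nitrogen N3 bonds to the ester-bearing carbon C2, and the bare terminal nitrogen N6 bonds to the methylene end C8.

What shape does the saddle point have? In the calculation, the reacting atoms form a ring of five atoms there, and the ester carbonyl group is s-trans to the reacting C2-C8 double bond.

What is new in the product? It is a neutral triazoline, a five-membered ring of C2, N3, N4, N6 and C8 closed by the two new bonds. N3 now bears three single bonds, to C2, N4 and the cyanomethyl carbon. C2 is drawn with one defined configuration. Between N4 and N6 a double bond is drawn on both sides of the arrow.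

Geometries from B3LYP-D3(BJ)/def2-SVP; on them electronic energies in the gas phase, barriers from the separated molecules. The barrier of this step: 17.0 kcal/mol at M06-2X/def2-TZVP; 15.0 kcal/mol at ωB97M-V/def2-TZVP; the move, -2.0 kcal/mol. In its class, 443 steps computed alike, the same change comes to -2.4 kcal/mol in the median and to between -2.7 kcal/mol and -1.9 kcal/mol in eight of ten: this step lies inside that span. In eight of ten or more of these steps the class's median, added to the barrier at M06-2X/def2-TZVP, gave the barrier at ωB97M-V/def2-TZVP to within 0.5 kcal/mol: on a next step of the class computed alike allow for that much. Tried on this step: 14.6 kcal/mol expected, 15.0 kcal/mol found at ωB97M-V/def2-TZVP: off by 0.4 kcal/mol, inside the allowance.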